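In `COC(=O)c1cccc([C:8]#[N+:2][S-:3])c1.Cl[C:6]#[CH:5]>>COC(=O)c1cccc(-[c:8]2[n:2][s:3][c:6](Cl)[cH:5]2)c1` two bonds have to be made, C8-C5 and S3-C6, and no bond has to be broken outright. Two further bonds change their character: C8-N2 and C5-C6 are each drawn as triple bonds on the left, and each stands as a ring bond on the right.

One partner is a nitrile sulfide carried on a benzene ring. C8 is bonded to that ring and, through the triple bond, to N2. N2 bears a formal positive charge and is bonded to S3, which bears a formal negative charge. The methyl ester group stands meta to C8, and none of its atoms carries a label. The other partner is chloroacetylene, a two-carbon unit in which C6 bears the chlorine and C5 the hydrogen.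

The chain of C8, N2 and S3 offers two ends, C8 and S3, and the triple bond of chloroacetylene offers two carbons, C5 and C6. Joining end to end closes a ring. As drawn, C8 pairs with C5 and S3 pairs with C6, which places the chlorine on the carbon bonded to sulfur and the hydrogen on the carbon bonded to C8. The nitrogen-sulfur bond is present on both sides of the reaction. The product holds a five-membered ring of three carbons, one nitrogen and one sulfur, and it bears no formal charges.

Each number in a solvent rests on single points at the gas-phase geometries, in electronic energy at B3LYP-D3(BJ)/def2-SVP, and is set against the gas phase; the barrier is counted from the complex of the two partners; up to 0.5 kcal/mol counts as about the same. For this step the calculation gives a barrier of 14.2 kcal/mol in the gas phase. In acetonitrile the conductor-like model raises the barrier by 1.2 kcal/mol and SMD raises it by 1.0 kcal/mol. In toluene the conductor-like model raises the barrier by 0.6 kcal/mol and SMD raises it by 0.6 kcal/mol. In the conductor-like model the barrier comes out 0.6 kcal/mol higher in acetonitrile than in toluene. By charge is meant the IAO charge. The labelled atoms are, as drawn, the nitrile carbon C8, its nitrogen N2, the terminal sulfur S3, and the two alkyne carbons, C6 with the chlorine and C5 with the hydrogen; at these atoms C8-C5 and S3-C6 form, while C8-N2 and C5-C6 pass from triple bonds to ring bonds. At the transition state the labelled atoms bear about as much charge, signs aside, as at the reactant end of the path. In every 100 steps computed alike whose labelled atoms bear about as much charge, signs aside, at the transition state, acetonitrile in the conductor-like model lowers the barrier in 46, raises it in 18 and leaves it about the same in 36: this step belongs to the 18 with the higher barrier; in SMD acetonitrile raises this step's barrier.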